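`COC(=O)Oc1ccc([C:2]#[N+:8][S-:4])cc1.Cl[C:1]#[CH:3]>>COC(=O)Oc1ccc(-[c:2]2[n:8][s:4][cH:3][c:1]2Cl)cc1`

`COC(=O)Oc1ccc([C:2]#[N+:8][S-:4])cc1.Br[C:1]#[CH:3]>>COC(=O)Oc1ccc(-[c:2]2[n:8][s:4][cH:3][c:1]2Br)cc1`

Each of the two reactions drawn here, read from left to right, is a 1,3-dipolar cycloaddition of a nitrile sulfide to an alkyne.

Common to the chloro member and the bromo member is the dipole, an aryl nitrile sulfide in which carbon C2 is triple-bonded to nitrogen N8 and N8 is bonded to sulfur S4, with a formal positive charge on N8 and a formal negative charge on S4. Its benzene ring carries C2 on one carbon and, para to it, a methyl carbonate group attached through oxygen; that group takes no part in the bond changes as drawn. The partner in each reaction is a two-carbon alkyne, with C1 triple-bonded to C3 and one hydrogen on C3. The new bonds are the same in both reactions: C2-C1 forms and S4-C3 forms. No bond is drawn as breaking outright; the triple bonds C2-N8 and C1-C3 of the reactants end as bonds of the new ring. The one group that differs is the halogen on C1: chlorine in the chloro member, bromine in the bromo member. It stands directly on an atom that gains a bond, C1 being one end of the new C2-C1 bond. Each product is an isothiazole, a five-membered ring of three carbons, one nitrogen and one sulfur. The ring runs C2, N8, S4, C3, C1, with the aryl group on C2, the halogen on C1 and the hydrogen on C3.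

The numbers compared are electronic energies in the gas phase; either member's barrier starts from the separated molecules; the geometries come from B3LYP-D3(BJ)/def2-SVP for both levels; no lower barrier is named where the two lie within 1.0 kcal/mol. At M06-2X/def2-TZVP one finds a barrier of 14.5 kcal/mol for the chloro member and of 13.5 kcal/mol for the bromo member; at 1.0 kcal/mol apart the two are too close to call. At ωB97M-V/def2-TZVP the barrier is 12.3 kcal/mol for the chloro member and 11.2 kcal/mol for the bromo member; the gap is 1.1 kcal/mol, and the lower barrier is the bromo member's. The change from M06-2X/def2-TZVP to ωB97M-V/def2-TZVP moves the chloro member's barrier by -2.2 kcal/mol and the bromo member's by -2.3 kcal/mol; the gap between the two, counted as the bromo member's barrier less the chloro member's, changes from -1.0 kcal/mol to -1.1 kcal/mol, by 0.1 kcal/mol. Taking the counted pairs of the class together, 363 pairs of 281 reactions, the median size of a barrier's move is 1.9 kcal/mol, that of a gap's move 0.1 kcal/mol; 0.4 kcal/mol or less is the move of eight gaps in ten; 131 of the pairs have a gap that is called at M06-2X/def2-TZVP: at ωB97M-V/def2-TZVP the order is kept in 108 of these, turned round in none and too close to call in 23; this pair is one of those counted. For a further pair of this class, the gap at ωB97M-V/def2-TZVP is usually found within 0.4 kcal/mol of the gap at M06-2X/def2-TZVP; a barrier by itself moves by 1.9 kcal/mol in the median, at least twice as far as a gap (0.1 kcal/mol); these numbers leave aside how near either level comes to the truth. This pair's own move of the gap, 0.1 kcal/mol, lies within the 0.4 kcal/mol that covers eight cases of ten; at M06-2X/def2-TZVP the two are too close to call; at ωB97M-V/def2-TZVP the bromo member has the lower barrier.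

How often such an estimate holds was counted on some computed cases of the class; for further cases it may hold less often.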